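How far is the barrier of this step corrected, and what margin do I keep on a further step of its kind?

The ring of atoms in which the bonds change has four members at the saddle point, and the reaction as drawn carries the labels of all but the moving hydrogen: `C=[CH:7][C:3](=C)C.C[NH:2]C>>C=[C:3](C)[N:2](C)C.C=[CH2:7]`. A carbon-hydrogen bond forms, a carbon-nitrogen bond forms, a carbon-carbon bond breaks and a hydrogen-nitrogen bond breaks: this pattern the step shares with the other members of its class, steps that start from two molecules, all from a public data set, all recomputed at one level. For the class it counts which bonds change and which of them share an atom, nothing else in the molecules; no member has more than 10 non-hydrogen atoms.

Let us take the molecules one at a time. The first is a diene, a chain of four carbons with two double bonds and a methyl group on an inner carbon. C3 is that inner carbon: it carries the methyl group, a double bond to a methylene end, and a single bond to C7. C7 is the other inner carbon, bearing one hydrogen and its own double bond to a methylene end. The second molecule is dimethylamine, whose N2 carries two methyl groups and the hydrogen H2. Between these two molecules, C3-C7 breaks and N2-H2 breaks, while H2-C7 forms and N2-C3 forms. Two new molecules result. In one, C3 bears N2 with its two methyl groups in the place C7 held. In the other, C7 bears the former H2 and, with its methylene end, is ethene.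

Measured from the separated molecules, the two barriers share one level, B3LYP-D3(BJ)/def2-SVP in the gas phase, which also gave geometries and harmonic frequencies; in this class two molecules meet at the saddle point. The energy that vibrations keep at absolute zero, the zero-point energy, differs between starting point and saddle point: that difference is added to the electronic barrier. For this step the calculation gives 78.6 kcal/mol in electronic energy and 78.0 kcal/mol with zero-point energy: its correction is -0.6 kcal/mol. In the 88 steps counted for this class the median correction is -1.9 kcal/mol, four in five from -2.9 kcal/mol to -0.5 kcal/mol; this step's correction lies inside that range. With only the electronic barrier of a further step in hand: take off 1.9 kcal/mol, keep 1.4 kcal/mol as margin; at least four of five counted steps lay inside. On this step the rule predicts 76.7 kcal/mol, the calculation finds 78.0 kcal/mol, 1.3 kcal/mol away, inside the margin.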